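Put yourself in the forecaster's seat, with nothing but two drawings. The forecaster thought at once of a three-membered ring that should open while the cyano carbon shifts across. Let me show you what it was looking at. The reactant is `C=[C:9]1O[C:4]1(O)[O:1][C:6]#N` and the product is `C=[C:9](O[C:4](O)=[O:1])[C:6]#N`. In the reactant C9 and C4 sit in a three-membered ring with one oxygen. C9 carries an exocyclic methylene group. C4 carries a hydroxyl group and O1, and O1 carries the cyano carbon C6. Which bonds change? C4-C9 breaks, C6-O1 breaks, and C9-C6 forms. C4-O1 rises to a double bond. The reacting atoms C9, C4, O1 and C6 make a ring of four atoms at the transition state.

How did the forecaster reason toward a barrier? The forecaster argued that the oxygen groups on C4 would steady positive charge there, so that the ring bond could stretch cheaply. It reasoned, mistakenly, that the methylene group on C9 would spread out the negative charge gathering on that carbon; in fact such a charge sits in an in-plane orbital, as in a vinyl anion, and is not conjugated with the double bond. The forecaster judged the cyano group to be a good migrating group. Against this, it reasoned that a four-centre shift would be cramped and would demand the breaking of a strong carbon-oxygen bond. A barrier of middling height was what it expected from that balance.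

And the geometry? The forecaster expected the ring bond to be stretched a long way at the transition state. It expected the new carbon-carbon bond to be only partly made, since the forecaster pictured the cyano group coming in later than the ring opening. The forecaster thought the product side should be strongly preferred in energy, but it reasoned that the extensive stretching of the ring bond would make the transition state central.

Now to the calculation, geometry first. The saddle point shows 1.76 Å for C4-C9 and 1.40 Å for C6-O1 and 1.86 Å for C9-C6 at the transition state. How much bonding sits in those distances? A word on the measure: the bond orders are of Wiberg's kind, in the IAO basis and the charges are IAO charges, at B3LYP-D3(BJ)/def2-SVP on the data set's geometries. The calculation gives a C4-C9 bond order of 0.41 at the transition state and a C9-C6 bond order of 0.48. For the carbon-oxygen bond that has to go, the bond order of C6-O1 at the transition state, 0.88, is larger than that of C4-C9, 0.41. On how far each has come: C4-C9 has made 58% of its change in bond order at the transition state, and C9-C6 has made 45% of its change in bond order. For the third bond, C6-O1 has made 23% of its change in bond order. Between the two breaking bonds, at the transition state, C4-C9 is further along than C6-O1. Over all of them, the three forming and breaking bonds have made 42% of their change in bond order on average at the transition state. You may also ask where the charge sits: the calculation gives C4 with a charge of 0.67 e and C9 with a charge of 0.02 e.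

How high is the saddle point? A convention comes before any energy: barriers are counted from the reactant as the data set optimised it on its own; unless something else is named they are given in electronic energy, in the gas phase, at B3LYP-D3/TZVP. The energies are the RGD1 data set's own, at B3LYP-D3/TZVP; the set assigned the saddle point to this reaction with a trained classifier and reports no path followed from it at a DFT level; bond orders and charges are ours, at B3LYP-D3(BJ)/def2-SVP on the data set's geometries. The data set lists this step in the opposite direction: the side told here as the reactant is the one that it lists as the product, and the barrier told here is counted from the data set's own energies of the saddle point and of that side. For the step as told to you, the calculation gives a barrier of 53.8 kcal/mol in electronic energy at B3LYP-D3/TZVP in the gas phase (above the reactant as the data set optimised it on its own). For the two sides it gives a reaction energy in electronic energy at B3LYP-D3/TZVP in the gas phase (between the molecules of the two sides, each as the data set optimised it on its own) that comes to -62.3 kcal/mol. For the way back it gives a reverse barrier in electronic energy at B3LYP-D3/TZVP in the gas phase (above the product as the data set optimised it on its own) that comes to 116.2 kcal/mol.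

Now go through the items one at a time with me. On the ring bond: the blind forecast of 2.10 Å for C4-C9 at the transition state came out 0.34 Å too long. On the new carbon-carbon bond: the forecast of 2.25 Å for C9-C6 came out 0.39 Å too long. On the position of the transition state: the blind forecast that the transition state would be central holds: the transition state is central. On the barrier: the blind forecast of 31.0 kcal/mol for the barrier in electronic energy at B3LYP-D3/TZVP in the gas phase (above the reactant as the data set optimised it on its own) came out 22.8 kcal/mol too low.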